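The phenyl member: `CO[C:1]([O:5][CH2:6][C:4](c1ccccc1)=[CH2:2])=[S:3]>>CO[C:1](=[O:5])[S:3][CH2:2][C:4](c1ccccc1)=[CH2:6]`. The cyclopentyl member: `CO[C:1]([O:5][CH2:6][C:4](C1CCCC1)=[CH2:2])=[S:3]>>CO[C:1](=[O:5])[S:3][CH2:2][C:4](C1CCCC1)=[CH2:6]`.

The two reactions shown share their class: either one, taken from left to right as drawn, is a [3,3] rearrangement of an O-allylic thiono compound to the S-allylic thiolo compound, drawn as one step.

The single change between the two structures is the group on C4: a phenyl ring in the phenyl member, a cyclopentyl ring in the cyclopentyl member. On the left-hand side of each reaction, C1 carries a methoxy group, is double-bonded to S3 and single-bonded to O5. O5 is bonded to the methylene C6, C6 is joined to C4, and C4 is double-bonded to the terminal methylene C2. On the right-hand side, S3 is the atom attached to the allylic unit, through C2, and the terminal methylene is C6. The S3-C2 bond is new on the right-hand side, and O5-C6 is gone. C1-O5 rises to a double bond and S3-C1 drops to a single bond. C6-C4 rises to a double bond and C4-C2 drops to a single bond. All of this is the same for both members. The changed group sits directly on C4 on both sides of each reaction, and C4 is itself an atom whose bonds change. The bonds S3-C2 and O5-C6 end at its two neighbours, C2 and C6.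

One definition serves both members: right-hand side less left-hand side, taken between the reactant and the product, each at its lowest located minimum; lower means further towards the negative; at 1.0 kcal/mol or less apart, two reaction energies are too close to call; the reaction energies compared come from the single level B3LYP-D3(BJ)/def2-SVP, for the gas phase; the same structures, optimised at B3LYP-D3(BJ)/def2-SVP, are used for both kinds of energy, and the harmonic frequencies come from that level; free energy is meant at 298.15 K, with each molecule as an ideal gas at 1 atm.

In electronic energy, -15.3 kcal/mol is computed as the reaction energy of the phenyl member, -14.1 kcal/mol as that of the cyclopentyl member; the phenyl member's reaction energy is the lower of the two, by 1.2 kcal/mol.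

The phenyl member has a reaction energy of -15.8 kcal/mol in free energy, the cyclopentyl member one of -14.4 kcal/mol: the phenyl member is lower in reaction energy by 1.4 kcal/mol.

Run the cyclopentyl member's reaction forwards and the phenyl member's backwards, on paper: the energy of that exchange is the cyclopentyl member's reaction energy less the phenyl member's.

The shifts from electronic energy to free energy are -0.5 kcal/mol (the phenyl member) and -0.3 kcal/mol (the cyclopentyl member); the difference between the two changes by 0.2 kcal/mol, from +1.2 kcal/mol to +1.4 kcal/mol.

From 121 reactions of this class 143 pairs were formed and counted: by size, reaction energies shift by 0.8 kcal/mol in the median and differences change by 0.5 kcal/mol; eight in ten differences change by no more than 1.2 kcal/mol; for the 64 pairs that can be ranked in electronic energy, the ranking in free energy is the same in 47, reversed in 1 and too close to call in 16; this pair is part of that count.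

For a pair of the class that was not counted, the difference in electronic energy is kept as the estimate in free energy, with 1.2 kcal/mol either way covering eight cases out of ten; in 47 of the 64 ranked pairs the lower member stays the same; one reaction energy alone shifts by 0.8 kcal/mol in the median, more than the 0.5 kcal/mol of a difference but short of double; the 1.2 kcal/mol reflects how the differences scatter, not how accurate the harmonic treatment is.

This pair: a change of 0.2 kcal/mol in the difference, within the 1.2 kcal/mol that covers eight pairs in ten; in electronic energy as in free energy, the lower reaction energy belongs to the phenyl member.

How often such an estimate holds was counted on some computed cases of the class; for further cases it may hold less often.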